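The phenyl member: `c1ccc([C:4]([O:2][CH2:6][CH:3]=[CH2:9])=[S:5])cc1>>c1ccc([C:4](=[O:2])[S:5][CH2:9][CH:3]=[CH2:6])cc1`. The methyl member: `C[C:4]([O:2][CH2:6][CH:3]=[CH2:9])=[S:5]>>C[C:4](=[O:2])[S:5][CH2:9][CH:3]=[CH2:6]`. One class holds both reactions shown: taken from left to right as drawn, either one is a [3,3] rearrangement of an O-allylic thiono compound to the S-allylic thiolo compound, drawn as one step.

One thing separates the two structures: the group on C4 is a phenyl ring in the phenyl member and a methyl group in the methyl member. On each left-hand side, C4 has a double bond to the sulfur S5 and a single bond to O2, and O2 is bonded to an allyl chain through C6, with C6-C3 single and C3-C9 double. On each right-hand side, the chain is bonded to S5 through its other end, C9, and C4 is a carbonyl carbon. The changes are identical in the two members. S5-C9 forms, and O2-C6 breaks. C4-O2 rises to a double bond, and S5-C4 drops to a single bond. In the chain, C6-C3 rises to a double bond and C3-C9 drops to a single bond, so C6 is the terminal methylene carbon on the right-hand side. The changed group stands directly on C4 on both sides of each reaction, and C4 is itself an atom whose bonds change.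

A difference of 1.0 kcal/mol or less is too close to call; above that, the lower reaction energy is the more negative or less positive one; the four numbers rest on the structures optimised at B3LYP-D3(BJ)/def2-SVP; gas phase and electronic energy are common to the four reaction energies; both reaction energies are defined alike: the difference between the reactant and the product, each at its lowest located minimum, with the left-hand side subtracted. At B3LYP-D3(BJ)/def2-SVP the reaction energy of the phenyl member is -10.9 kcal/mol and that of the methyl member -12.1 kcal/mol; the methyl member's reaction energy is the lower of the two, by 1.2 kcal/mol. At ωB97M-V/def2-TZVP the phenyl member shows a reaction energy of -12.2 kcal/mol, the methyl member one of -13.3 kcal/mol, so that the methyl member lies 1.1 kcal/mol lower. The difference, the methyl member's reaction energy less the phenyl member's, is what a formal exchange would cost or give: the methyl member's reaction forwards together with the phenyl member's backwards. As the level changes, the phenyl member's reaction energy shifts by -1.3 kcal/mol, the methyl member's by -1.2 kcal/mol; with its sign, the difference is -1.2 kcal/mol before and -1.1 kcal/mol after the change, 0.1 kcal/mol apart. For this class the count runs over 143 pairs, which draw on 121 reactions: this change of level shifts a reaction energy by 1.5 kcal/mol and the difference within a pair by 0.4 kcal/mol, median sizes; in eight pairs out of ten the difference changes by at most 0.7 kcal/mol; of 64 pairs with a lower member at B3LYP-D3(BJ)/def2-SVP, that member is still the lower at ωB97M-V/def2-TZVP in 50, the other one in none, and the call is too close in 14; this pair was itself counted. Given a further pair from this class, estimate the difference at ωB97M-V/def2-TZVP by the one at B3LYP-D3(BJ)/def2-SVP; eight times out of ten the two lie within 0.7 kcal/mol; the lower member stays the lower in 50 of 64 pairs that can be ranked; one reaction energy alone shifts by 1.5 kcal/mol in the median, at least double the 0.4 kcal/mol of a difference; the 0.7 kcal/mol reflects how the differences scatter, not how accurate either level is. This pair's own difference changes by 0.1 kcal/mol between the two settings, within the rule's 0.7 kcal/mol; and the methyl member keeps the lower reaction energy from B3LYP-D3(BJ)/def2-SVP to ωB97M-V/def2-TZVP.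

How often such an estimate holds was counted on some computed cases of the class; for further cases it may hold less often.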